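Notes to self on the pyrone step. The forecaster could see the structures, the bonds that change, the level, the medium and what was asked, but it could see no number of the calculation.

The whole transformation, with labels on the reacting atoms, is `O=c1o[cH:7][cH:6][cH:4][c:1]1Cl.c1ccc([C:3]#[CH:5])nc1>>O=C1O[C@H:7]2[CH:6]=[CH:4][C@:1]1(Cl)[CH:5]=[C:3]2c1ccccn1`. The step drawn here, read from left to right, is a Diels-Alder reaction of a 2-pyrone with an alkyne. Partner A is `O=c1o[cH:7][cH:6][cH:4][c:1]1Cl`, which bears C1, C4, C6 and C7, and partner B is `[CH:5]#[C:3]c1ccccn1`, which bears C3 and C5.

Reading the drawing: the six-membered ring of partner A holds one oxygen and a carbonyl group. C1 carries the chlorine and sits next to the carbonyl carbon, while C7 is bonded to the ring oxygen. On partner B, C3 carries the pyridyl ring and C5 is the terminal carbon with its hydrogen. Two bonds form, C1-C5 and C7-C3, and the product is drawn with double bonds at C4-C6 and C5-C3.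

The forecaster reasoned that the ring of partner A would be a sluggish diene. It argued that the ring would have to sacrifice some delocalization. It also thought that the carbonyl group would draw electron density out of the diene. The pyridyl group should only weakly activate the alkyne, and the frontier-orbital matching should be modest. Both factors should push the barrier upward against a simple cyclic diene with an activated alkene. The forecaster assumed that dispersion and the small basis set would pull the number down slightly.

For the geometry, the forecaster reasoned that the bare terminal carbon C5 could approach C1 closely despite the chlorine. It thought that the pyridyl ring on C3 could stabilise charge or radical character there. C1-C5 should be the shorter forming bond, and C7-C3 should be the longer one. The forecaster pictured a partly pyramidalized diene and a partly bent alkyne, and it concluded that the transition state would be central.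

Now the calculation, beginning with the overall shape: the path has a single stage. The convention for everything below: the level is B3LYP-D3(BJ)/def2-SVP in the gas phase and the energies are given in electronic energy, unless something else is named; a barrier is counted from the separated molecules.

How high is the climb? Three energies on the same geometries come ahead of the reference number. One is a barrier of 23.6 kcal/mol in electronic energy above the separated molecules at B3LYP/6-31G(d)//B3LYP-D3(BJ)/def2-SVP in the gas phase. Beside it stands a barrier of 18.0 kcal/mol in electronic energy above the separated molecules at ωB97X-D/def2-SVP//B3LYP-D3(BJ)/def2-SVP in the gas phase. Then comes a barrier of 22.2 kcal/mol in electronic energy above the separated molecules at ωB97X-D/def2-TZVP//B3LYP-D3(BJ)/def2-SVP in the gas phase. The reference number is a barrier of 14.0 kcal/mol in electronic energy above the separated molecules at B3LYP-D3(BJ)/def2-SVP in the gas phase. The blind forecast of 24.0 kcal/mol for the barrier in electronic energy above the separated molecules at B3LYP-D3(BJ)/def2-SVP in the gas phase lies 10.0 kcal/mol over the calculated value.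

What goes into that climb? The bill for partner A is 19.3 kcal/mol of electronic energy to distort partner A into its transition-state shape at B3LYP-D3(BJ)/def2-SVP in the gas phase. For partner B it is 14.0 kcal/mol of electronic energy to distort partner B into its transition-state shape at B3LYP-D3(BJ)/def2-SVP in the gas phase. Against these two stands an electronic interaction energy of -19.3 kcal/mol between the two distorted partners at the transition state at B3LYP-D3(BJ)/def2-SVP in the gas phase. For the whole step the calculation has a -40.7 kcal/mol reaction energy in electronic energy between the separate, relaxed molecules of the two sides at B3LYP-D3(BJ)/def2-SVP in the gas phase.

On the orbital side, partner A has the HOMO of partner A at -6.7 eV at B3LYP-D3(BJ)/def2-SVP and the LUMO of partner A at -2.1 eV at B3LYP-D3(BJ)/def2-SVP. Partner B has the HOMO of partner B at -6.9 eV at B3LYP-D3(BJ)/def2-SVP and the LUMO of partner B at -1.5 eV at B3LYP-D3(BJ)/def2-SVP. The gap from the HOMO of partner A to the LUMO of partner B at B3LYP-D3(BJ)/def2-SVP, 5.3 eV, is larger than the gap from the HOMO of partner B to the LUMO of partner A at B3LYP-D3(BJ)/def2-SVP, 4.8 eV.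

Next, the geometry of the saddle point, one new bond at a time. The optimised structure has C1-C5 at 2.27 Å at the transition state. The forecast of 2.18 Å for C1-C5 is 0.09 Å shorter than the calculated value and counts as a hit. The second new bond appears with C7-C3 at 2.15 Å. The forecast of 2.40 Å for C7-C3 is 0.25 Å longer than the calculated value. The guess that C1-C5 would be the shorter forming bond does not hold: C7-C3 is the shorter one. For reference, the product has C1-C5 at 1.52 Å at the product end of the path and C7-C3 at 1.53 Å.

How far along is the saddle point? Bond orders are Wiberg bond orders in the IAO basis and charges are IAO charges. Between the partners, the calculation puts a net charge of 0.01 e on partner A at the transition state and a net charge of -0.01 e on partner B at the transition state. The forming bonds carry a bond order of 0.31 for C1-C5 at the transition state and a bond order of 0.36 for C7-C3. Ring bonds of partner A carry a bond order of 1.47 for C4-C6, a bond order of 1.37 for C1-C4 and a bond order of 1.35 for C6-C7. The alkyne of partner B has a bond order of 2.38 for C5-C3. Measured against the two ends of the path, C1-C5 stands at 31% of its change in bond order, and C7-C3 stands at 36% of its change in bond order. On average the two forming bonds stand at 34% of their change in bond order. The blind forecast that the transition state would be central does not hold: this is an early transition state.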